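Let's take this one together. Two bonds have to be made in `C1CC1[C:2]#[N+:9][O-:1].N#C[C:4]#[C:6]C#N>>N#C[c:4]1[c:2](C2CC2)[n:9][o:1][c:6]1C#N`: C2-C4 and O1-C6. What do you see on the left? C2 is the carbon of the nitrile oxide and carries the cyclopropyl group, and O1 is its oxygen, bonded to N9. C4 and C6 are the two alkyne carbons, and each bears a cyano group. What has to break? As drawn, nothing breaks outright: each atom keeps its old neighbours. The new bonds close a five-membered ring of O1, N9, C2, C4 and C6 in the product. The step drawn here, read from left to right, is a 1,3-dipolar cycloaddition of a nitrile oxide to an alkyne.

Where do you start with the energy? You start where the geometry was found. The saddle point and the minima on both sides were optimised at B3LYP-D3(BJ)/def2-SVP, and at the saddle point the reacting atoms form a ring of five atoms. Every other level you meet today is a single point on those structures. So two questions stand open: how high is the barrier, and how far does its number differ from level to level?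

Here the level is B3LYP-D3(BJ)/def2-SVP in the gas phase, energies are told in electronic energy and a barrier is measured from the separated molecules, save where something else is named. On these structures the calculation gives a barrier of 5.5 kcal/mol in electronic energy above the separated molecules at B3LYP-D3(BJ)/def2-SVP in the gas phase. For the whole step it finds a reaction energy that comes to -76.4 kcal/mol in electronic energy between the separate, relaxed molecules of the two sides at B3LYP-D3(BJ)/def2-SVP in the gas phase.

Now keep the functional and swap the basis set. What comes out? That single point yields a barrier of 3.7 kcal/mol in electronic energy above the separated molecules at B3LYP-D3(BJ)/6-31G(d)//B3LYP-D3(BJ)/def2-SVP in the gas phase. Its figure for the whole step is a reaction energy that comes to -79.8 kcal/mol in electronic energy between the separate, relaxed molecules of the two sides at B3LYP-D3(BJ)/6-31G(d)//B3LYP-D3(BJ)/def2-SVP in the gas phase. Set against the geometry's own level, in electronic energy in the gas phase, the change from B3LYP-D3(BJ)/def2-SVP to B3LYP-D3(BJ)/6-31G(d)//B3LYP-D3(BJ)/def2-SVP lowers the barrier, counted from the separated molecules, by 1.8 kcal/mol.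

What does B3LYP/6-31G(d) say about the same structures? You get a barrier of 10.6 kcal/mol in electronic energy above the separated molecules at B3LYP/6-31G(d)//B3LYP-D3(BJ)/def2-SVP in the gas phase. Beside it stands a reaction energy that comes to -73.4 kcal/mol in electronic energy between the separate, relaxed molecules of the two sides at B3LYP/6-31G(d)//B3LYP-D3(BJ)/def2-SVP in the gas phase. As for the shift, in electronic energy in the gas phase, the change from B3LYP-D3(BJ)/def2-SVP to B3LYP/6-31G(d)//B3LYP-D3(BJ)/def2-SVP raises the barrier, counted from the separated molecules, by 5.1 kcal/mol.

Let's move to another functional on the original basis set. The single point at PBE0-D3(BJ)/def2-SVP comes out with a barrier of 5.0 kcal/mol in electronic energy above the separated molecules at PBE0-D3(BJ)/def2-SVP//B3LYP-D3(BJ)/def2-SVP in the gas phase. For the whole step you read a reaction energy that comes to -84.6 kcal/mol in electronic energy between the separate, relaxed molecules of the two sides at PBE0-D3(BJ)/def2-SVP//B3LYP-D3(BJ)/def2-SVP in the gas phase. Here, in electronic energy in the gas phase, the change from B3LYP-D3(BJ)/def2-SVP to PBE0-D3(BJ)/def2-SVP//B3LYP-D3(BJ)/def2-SVP moves the barrier, counted from the separated molecules, by 0.5 kcal/mol: the two values count as about the same.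

One level remains, and it differs in both functional and basis set. What does it give? The calculation arrives at a barrier of 10.7 kcal/mol in electronic energy above the separated molecules at ωB97X-D/def2-TZVP//B3LYP-D3(BJ)/def2-SVP in the gas phase. Across the step it has a reaction energy that comes to -80.2 kcal/mol in electronic energy between the separate, relaxed molecules of the two sides at ωB97X-D/def2-TZVP//B3LYP-D3(BJ)/def2-SVP in the gas phase. And the shift? In electronic energy in the gas phase, the change from B3LYP-D3(BJ)/def2-SVP to ωB97X-D/def2-TZVP//B3LYP-D3(BJ)/def2-SVP raises the barrier, counted from the separated molecules, by 5.2 kcal/mol.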